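I read the groups off the drawing first: `C[C:2](C)=[S+:5][O-:9].C[C:8]#[C:6]C1CCC1>>C[C:2]1(C)[S:5][O:9][C:8](C)=[C:6]1C1CCC1`. Two methyl groups sit on C2. C2 is double-bonded to S5, and S5 carries O9. S5 has a positive formal charge and O9 a negative one. In the other molecule a methyl group sits on C8 and a cyclobutyl group on C6. Two bonds form: C2-C6 and O9-C8. C2-S5 drops to a single bond. C6-C8 drops to a double bond. A ring of five atoms closes, with C2, S5, O9, C8 and C6 in it.

As drawn, from left to right, this step is a 1,3-dipolar cycloaddition of a sulfine (a thiocarbonyl oxide) to an alkyne.

I start with what a forecaster made of these structures. The forecaster reasoned that the substituents would work against speed. It thought the forming C2-C6 bond would be flanked on both sides by substituents. The forecaster expected only a modest orbital match from an alkyne with no activating group. It judged that sulfines would be poor dipoles compared with the classic ones. One would expect a clearly downhill reaction from trading two pi bonds for two new sigma bonds and a carbon-carbon double bond. The weak sulfur-oxygen single bond and the quaternary centre beside the cyclobutyl group should trim that gain.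

Now I need a number. What follows is electronic energy at ωB97M-V/def2-TZVP on geometries from B3LYP-D3(BJ)/def2-SVP in the gas phase wherever nothing else is named, with each barrier counted from the separated molecules. The calculation finds a barrier in electronic energy above the separated molecules at ωB97M-V/def2-TZVP//B3LYP-D3(BJ)/def2-SVP in the gas phase that comes to 24.5 kcal/mol. The blind forecast of 27.0 kcal/mol for the barrier in electronic energy above the separated molecules at ωB97M-V/def2-TZVP//B3LYP-D3(BJ)/def2-SVP in the gas phase lies 2.5 kcal/mol over the calculated value.

Next I ask where the count starts. Here I get a barrier in electronic energy above the complex of the two partners at ωB97M-V/def2-TZVP//B3LYP-D3(BJ)/def2-SVP in the gas phase that comes to 30.3 kcal/mol. Counted from the complex of the two partners the barrier in electronic energy at B3LYP-D3(BJ)/def2-SVP in the gas phase is 8.7 kcal/mol higher than counted from the separated molecules. Keep basis-set superposition in mind: with a double-zeta basis, partners that sit close use each other's basis functions, so the complex and the saddle point both come out a few kcal/mol too low relative to the separated molecules.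

Now I hold the structures fixed and swap the method. Keeping the structures of the saddle point and of the minima on both sides as B3LYP-D3(BJ)/def2-SVP gave them, the barrier in electronic energy above the separated molecules in the gas phase is 14.9 kcal/mol at B3LYP-D3(BJ)/def2-SVP, 17.7 kcal/mol at M06-2X/6-31G(d), 14.9 kcal/mol at PBE0-D3(BJ)/def2-SVP, 21.6 kcal/mol at ωB97X-D/6-311+G(d,p) and 24.5 kcal/mol at ωB97M-V/def2-TZVP. Each shift I take against the geometry's own level. Going from B3LYP-D3(BJ)/def2-SVP to M06-2X/6-31G(d)//B3LYP-D3(BJ)/def2-SVP, in electronic energy in the gas phase, raises the barrier, counted from the separated molecules, by 2.8 kcal/mol. Next, going from B3LYP-D3(BJ)/def2-SVP to PBE0-D3(BJ)/def2-SVP//B3LYP-D3(BJ)/def2-SVP, in electronic energy in the gas phase, moves the barrier, counted from the separated molecules, by 0.0 kcal/mol, which counts as about the same. Finally, going from B3LYP-D3(BJ)/def2-SVP to ωB97X-D/6-311+G(d,p)//B3LYP-D3(BJ)/def2-SVP, in electronic energy in the gas phase, raises the barrier, counted from the separated molecules, by 6.7 kcal/mol.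

I follow the step to its end. The path ends with a reaction energy of -38.6 kcal/mol in electronic energy between the minima at the two ends of the path at ωB97M-V/def2-TZVP//B3LYP-D3(BJ)/def2-SVP in the gas phase. The geometry's method gives a reaction energy of -45.2 kcal/mol in electronic energy between the minima at the two ends of the path at B3LYP-D3(BJ)/def2-SVP in the gas phase. The separated sides come to a reaction energy of -44.4 kcal/mol in electronic energy between the separate, relaxed molecules of the two sides at ωB97M-V/def2-TZVP//B3LYP-D3(BJ)/def2-SVP in the gas phase. The blind forecast of -35.0 kcal/mol for the reaction energy in electronic energy between the separate, relaxed molecules of the two sides at ωB97M-V/def2-TZVP//B3LYP-D3(BJ)/def2-SVP in the gas phase lies 9.4 kcal/mol over the calculated value.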